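In `Br[C:4]#[N+:3][O-:2].C/[CH:1]=[CH:7]/C(F)(F)F>>C[C@H:1]1[C:4](Br)=[N:3][O:2][C@@H:7]1C(F)(F)F` a bromine sits on C4, N3 and then O2 run on from that carbon, and the alkene carbons C1 and C7 carry a methyl group and a trifluoromethyl group respectively. Two bonds must form: C4-C1 and O2-C7. The alkene bond C1-C7 drops to a single bond, and the C4-N3 triple bond drops to a double bond. The product is a five-membered ring with the methyl and trifluoromethyl groups on neighbouring carbons and the bromine on the carbon bonded to nitrogen.

The step drawn here, read from left to right, is a 1,3-dipolar cycloaddition of a nitrile oxide to an alkene.

From the structures one would expect the bromine on C4 to make the dipole somewhat electron-poor. The forecaster reasoned that the trifluoromethyl group would pull electron density out of the alkene, and it thought the two partners would then share a weaker donor-acceptor interaction. It reasoned that the same group would also get in the way at the transition state, so the barrier should sit somewhat above the simplest cases. The forecaster expected a downhill step because two pi bonds would become two sigma bonds and a ring would form. It thought the bromine and the trifluoromethyl group would change that very little, and it expected the adjacent trans groups to temper the release slightly.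

How high is the climb, then? For everything below, unless the sentence names something else, read every energy as electronic energy at ωB97M-V/def2-TZVP on geometries from B3LYP-D3(BJ)/def2-SVP in the gas phase and every barrier as measured from the separated molecules. The calculation finds an 11.7 kcal/mol barrier at ωB97M-V/def2-TZVP//B3LYP-D3(BJ)/def2-SVP in the gas phase, in electronic energy, above the separated molecules. As for the barrier height, the blind forecast of 16.0 kcal/mol for the barrier in electronic energy above the separated molecules at ωB97M-V/def2-TZVP//B3LYP-D3(BJ)/def2-SVP in the gas phase came out 4.3 kcal/mol too high.

The next thing I want to know is where the count starts. The two partners can also sit together as a complex, and that minimum is a starting point of its own: the climb from there is a 16.3 kcal/mol barrier at ωB97M-V/def2-TZVP//B3LYP-D3(BJ)/def2-SVP in the gas phase, in electronic energy, above the complex of the two partners. The gap between those two starting points can also be read at the level that built the structures. Counted from the complex of the two partners the barrier in electronic energy at B3LYP-D3(BJ)/def2-SVP in the gas phase is 6.4 kcal/mol higher than counted from the separated molecules. The depth of the complex is no sharp number here: in a double-zeta basis close partners borrow each other's basis functions, and that lowers both the complex and the transition state by a few kcal/mol against the separated molecules. Next I ask what the method does, with the saddle point and the minima left as they are. Keeping the structures of the saddle point and of the minima on both sides as B3LYP-D3(BJ)/def2-SVP gave them, the barrier in electronic energy above the separated molecules in the gas phase is 6.7 kcal/mol at B3LYP-D3(BJ)/def2-SVP, 7.5 kcal/mol at PBE0-D3(BJ)/def2-SVP, 9.7 kcal/mol at PBE0-D3(BJ)/def2-TZVP and 11.7 kcal/mol at ωB97M-V/def2-TZVP. Take the functional alone: set against B3LYP-D3(BJ)/def2-SVP, PBE0-D3(BJ)/def2-SVP//B3LYP-D3(BJ)/def2-SVP moves the barrier, counted from the separated molecules, by 0.8 kcal/mol: the two values count as about the same; both barriers are in electronic energy in the gas phase. Then take the basis set as well: set against B3LYP-D3(BJ)/def2-SVP, PBE0-D3(BJ)/def2-TZVP//B3LYP-D3(BJ)/def2-SVP raises the barrier, counted from the separated molecules, by 3.0 kcal/mol; both barriers are in electronic energy in the gas phase.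

Now to where the step leads. The step has a reaction energy of -56.3 kcal/mol at ωB97M-V/def2-TZVP//B3LYP-D3(BJ)/def2-SVP in the gas phase, in electronic energy, between the separate, relaxed molecules of the two sides. The blind forecast of -41.0 kcal/mol for the reaction energy in electronic energy between the separate, relaxed molecules of the two sides at ωB97M-V/def2-TZVP//B3LYP-D3(BJ)/def2-SVP in the gas phase came out 15.3 kcal/mol too high. The path has a reaction energy of -51.7 kcal/mol at ωB97M-V/def2-TZVP//B3LYP-D3(BJ)/def2-SVP in the gas phase, in electronic energy, between the minima at the two ends of the path. It also shows a reaction energy of -42.7 kcal/mol at B3LYP-D3(BJ)/def2-SVP in the gas phase, in electronic energy, between the minima at the two ends of the path.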